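A: Take the ring of five reacting atoms in `CCC[CH2:6][S:3][S@:7](C(C)(C)C)=[O:2]>>CCC[CH:6]=[S:3].CC(C)(C)[S:7][OH:2]`: H6, O2, S7, S3 and C6. H6 passes from C6 to O2: H6-O2 forms, H6-C6 breaks, and S3-S7 breaks in the same step. C6-S3 rises to a double bond and S7-O2 drops to a single bond.

B: And what is varied between the two reactions?

A: One group, the one on C6. The propyl member carries a propyl group there. In `CC(C)(C)[S@@](=O)SCc1c(F)c(F)c(F)c(F)c1F`, the pentafluorophenyl member, a pentafluorophenyl group takes that place and everything else stays as drawn.

B: The group stands directly on a reacting atom, then: C6 is in the ring and loses H6. What does the swap do to the barrier, and which of the three bonds differs at the transition state?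

A: For the energies, unless the sentence names something else, read every energy as electronic energy at ωB97M-V/def2-TZVP on geometries from B3LYP-D3(BJ)/def2-SVP in the gas phase and every barrier as measured from the reactant at its lowest located minimum. In the calculation, from the propyl member to the pentafluorophenyl member the barrier in electronic energy above the reactant at its lowest located minimum at ωB97M-V/def2-TZVP//B3LYP-D3(BJ)/def2-SVP in the gas phase goes down by 3.8 kcal/mol, from 27.8 kcal/mol to 24.0 kcal/mol.

B: Now the two transition states. The group sits on C6, the atom that gives up H6. How long are H6-C6 and its partner H6-O2?

A: The optimised structures have lengths of 1.20 Å for H6-O2 and 1.40 Å for H6-C6 and 2.60 Å for S3-S7 at the transition state of the propyl member and lengths of 1.19 Å for H6-O2 and 1.41 Å for H6-C6 and 2.52 Å for S3-S7 at the transition state of the pentafluorophenyl member. Bond orders are Wiberg bond orders in the IAO basis, at B3LYP-D3(BJ)/def2-SVP. The two members are about the same in the H6-O2 distance, the H6-C6 distance and the mean share of their change in bond order that the three forming and breaking bonds have made, all at the transition state.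

B: Within each member, how do H6-C6 and H6-O2 stand against each other?

A: H6-C6 and H6-O2 are about equally far along at the transition state of the propyl member, and at the transition state of the pentafluorophenyl member, H6-C6 and H6-O2 are about equally far along.

B: That leaves the bond between the two sulfur atoms. Where does S3-S7 stand?

A: At the transition state of the pentafluorophenyl member, S3-S7 is less advanced than H6-C6. Setting the two members side by side, S3-S7 at the transition state of the propyl member, 2.60 Å, is longer than that bond at the transition state of the pentafluorophenyl member, 2.52 Å.

B: How evenly do the bonds change, and where on the path does the saddle point lie?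

A: The calculation assigns a synchronicity of 0.96 at the transition state of the propyl member and a synchronicity of 0.91 at the transition state of the pentafluorophenyl member. As for its position, the transition state is central in both members.

B: Where does each step end?

A: The propyl member ends as `CCCC=S` and `CC(C)(C)SO`, the pentafluorophenyl member as `Fc1c(F)c(F)c(C=S)c(F)c1F` and `CC(C)(C)SO`. Between these two sides and their reactants, the reaction energy in electronic energy between the separate, relaxed molecules of the two sides at ωB97M-V/def2-TZVP//B3LYP-D3(BJ)/def2-SVP in the gas phase for the pentafluorophenyl member, 23.0 kcal/mol, is higher than that for the propyl member, 21.3 kcal/mol.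

B: And the barriers at the level of the geometries?

A: The barrier in electronic energy above the reactant at its lowest located minimum at B3LYP-D3(BJ)/def2-SVP in the gas phase for the pentafluorophenyl member, 14.9 kcal/mol, is lower than that for the propyl member, 17.2 kcal/mol.

B: Does the S3-S7 distance at the transition state go along with the barrier here?

A: In this pair the lower barrier in electronic energy above the reactant at its lowest located minimum at ωB97M-V/def2-TZVP//B3LYP-D3(BJ)/def2-SVP in the gas phase goes with the shorter S3-S7 distance at the transition state.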